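`O=c1o[cH:4][cH:5][cH:1][cH:9]1.C1CC1[CH:7]=[CH2:8]>>O=C1O[C@@H:4]2[CH:5]=[CH:1][C@H:9]1[C@@H:7](C1CC1)[CH2:8]2`

`O=c1o[cH:4][cH:5][cH:1][cH:9]1.FC(F)(F)[CH:7]=[CH2:8]>>O=C1O[C@@H:4]2[CH:5]=[CH:1][C@H:9]1[C@@H:7](C(F)(F)F)[CH2:8]2`

One class holds both reactions shown: taken from left to right as drawn, either one is a Diels-Alder reaction of a 2-pyrone with an alkene.

The cyclopropyl member and the trifluoromethyl member have the same pyrone on the left-hand side, a ring that holds the ring oxygen and the carbonyl carbon. Beside it stands an alkene with C7 and C8 as its two double-bonded carbons, C8 being a methylene end. The right-hand side of each member is one bicyclic lactone with C4 and C9 as its bridgeheads. Three bridges join them: the ring oxygen with the carbonyl carbon, C5 with C1, and C8 with C7. Two bonds form in both members: C9-C7 and C4-C8. No connection between two atoms is gone. C7-C8 drops to a single bond, C9-C1 drops to a single bond, C5-C4 drops to a single bond, and C1-C5 rises to a double bond. The one group that is changed stands on C7: a cyclopropyl group in the cyclopropyl member, a trifluoromethyl group in the trifluoromethyl member. On the left-hand side, C7 is the alkene carbon bearing this group. On the right-hand side, C7 is a ring carbon bonded to C9 and to C8. The group is there attached directly to an atom whose bonds change, next to the bridgehead C9.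

The same structures, those optimised at B3LYP-D3(BJ)/def2-SVP, are used at both levels; a reaction energy is, for both members, the difference between the separate, relaxed molecules of the two sides, left-hand side subtracted from right-hand side; gas phase and electronic energy are common to the four reaction energies; a difference of 1.0 kcal/mol or less is too close to call; above that, the lower reaction energy is the more negative or less positive one.

The reaction energies at M06-2X/def2-TZVP are -27.1 kcal/mol (the cyclopropyl member) and -29.5 kcal/mol (the trifluoromethyl member): the trifluoromethyl member is lower in reaction energy by 2.4 kcal/mol.

Taken at ωB97M-V/def2-TZVP, the reaction energy is -30.7 kcal/mol in the cyclopropyl member's case and -32.7 kcal/mol in the trifluoromethyl member's; the two differ by 2.0 kcal/mol, with the trifluoromethyl member the lower.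

The difference, the trifluoromethyl member's reaction energy less the cyclopropyl member's, is itself a reaction energy: that of a formal exchange, the trifluoromethyl member's reaction run forwards and the cyclopropyl member's run backwards.

From M06-2X/def2-TZVP to ωB97M-V/def2-TZVP, -3.6 kcal/mol is the shift of the cyclopropyl member's reaction energy and -3.2 kcal/mol that of the trifluoromethyl member's: the difference goes from -2.4 kcal/mol to -2.0 kcal/mol, a change of 0.4 kcal/mol.

For this class the count runs over 178 pairs, which draw on 125 reactions: 0.3 kcal/mol is the median size of a difference's change, 3.9 kcal/mol that of a reaction energy's shift; in eight pairs out of ten the change is 0.5 kcal/mol or less; a lower member is named at M06-2X/def2-TZVP in 116 pairs; at ωB97M-V/def2-TZVP that member stays lower in 104, gives way in none, and the call is too close in 12; this pair is part of that count.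

Given a further pair from this class, the difference at ωB97M-V/def2-TZVP can be put equal to the one at M06-2X/def2-TZVP, a rule that is off by 0.5 kcal/mol or less eight times out of ten; the lower member stays the lower in 104 of 116 pairs that can be ranked; for a single reaction energy the median shift is 3.9 kcal/mol, two times the difference's 0.3 kcal/mol or more; the 0.5 kcal/mol reflects how the differences scatter, not how accurate either level is.

In this pair the difference changes by 0.4 kcal/mol, within the rule's 0.5 kcal/mol; at M06-2X/def2-TZVP as at ωB97M-V/def2-TZVP, the lower reaction energy belongs to the trifluoromethyl member.

How often such an estimate holds was counted on some computed cases of the class; for further cases it may hold less often.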